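Before any number, what does the drawing itself settle? The bromo member is drawn as `C/[N+:4]([CH2-:1])=[CH:2]/c1ccc([N+](=O)[O-])cc1.Br[C:5]#[CH:6]>>C[N:4]1[CH2:1][CH:6]=[C:5](Br)[C@@H:2]1c1ccc([N+](=O)[O-])cc1`. Both members share the reactant `[CH2-:1]/[N+:4](C)=[CH:2]\c1ccc([N+](=O)[O-])cc1`: C1 is a bare methylene end, N4 carries a methyl group, and C2 carries the nitrophenyl group and one hydrogen. The partner in the bromo member is `[CH:6]#[C:5]Br`, with bromine on C5 and hydrogen on C6. The partner in the methyl member is `[CH:6]#[C:5]C`, with a methyl group on C5 and hydrogen on C6. The products are `C[N:4]1[CH2:1][CH:6]=[C:5](Br)[C@@H:2]1c1ccc([N+](=O)[O-])cc1` and `C[C:5]1=[CH:6][CH2:1][N:4](C)[C@@H:2]1c1ccc([N+](=O)[O-])cc1`. Is the varied group on a reacting atom or further off? The two new bonds are C2-C5 and C1-C6. The varied group thus stands on an atom of a new bond, and the nitrophenyl group stands on the carbon across that bond.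

What should that change do to the barrier? The forecaster reasoned that the shared reactant would donate into the empty orbital of the alkyne. It reasoned that the alkyne with the lower-lying empty orbital would then be the faster partner. Bromine was expected to withdraw density and polarise the triple bond, with partial positive character on C5 to suit C2. A methyl group was expected to act as a weak donor and raise that empty orbital. It reasoned that the effect would be inductive and polarising and would carry no strong conjugation. The forecaster concluded that the bromo member would have the lower barrier, and it guessed a figure for the gap.

The level is ωB97M-V/def2-TZVP//B3LYP-D3(BJ)/def2-SVP in the gas phase, the energies are given in electronic energy and a barrier is counted from the separated molecules, unless something else is named. The blind forecast that the bromo member would have the lower barrier holds: the barrier in electronic energy above the separated molecules at ωB97M-V/def2-TZVP//B3LYP-D3(BJ)/def2-SVP in the gas phase for the methyl member, 4.3 kcal/mol, is higher than that for the bromo member, 1.4 kcal/mol. On the size of the separation, the blind forecast of 2.5 kcal/mol for the gap by which the bromo member would lie below the other, both barriers taken in electronic energy above the separated molecules at ωB97M-V/def2-TZVP//B3LYP-D3(BJ)/def2-SVP in the gas phase, came out 0.4 kcal/mol too small, which counts as a hit. Between the two members, the barrier in electronic energy above the separated molecules at ωB97M-V/def2-TZVP//B3LYP-D3(BJ)/def2-SVP in the gas phase of the bromo member lies 2.9 kcal/mol below that of the methyl member.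

Two barriers are two numbers; what has to be known next is the state of the bonds at each saddle point. Bond orders are Wiberg bond orders in the IAO basis, at B3LYP-D3(BJ)/def2-SVP. How far along the path does each member stand at that point? The transition state is early in both members.

The varied group stands on C5. Does the share made by C2-C5 tell the members apart? The two members are about the same in the mean share of their change in bond order that the two forming bonds have made and the share of its change in bond order that C2-C5 has made, all at the transition state. That leaves C1-C6, at the other alkyne carbon. How far has it come in each member? The share of its change in bond order that C1-C6 has made at the transition state of the bromo member, 20%, is smaller than that at the transition state of the methyl member, 28%. How evenly do the two new bonds change? The synchronicity at the transition state of the bromo member, 0.87, is larger than that at the transition state of the methyl member, 0.73.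

And where does each step end, once the ring is closed? The reaction energy in electronic energy between the separate, relaxed molecules of the two sides at ωB97M-V/def2-TZVP//B3LYP-D3(BJ)/def2-SVP in the gas phase for the bromo member, -90.5 kcal/mol, is lower than that for the methyl member, -83.1 kcal/mol. Last, what do the two barriers look like at the level used for the geometries? The barrier in electronic energy above the separated molecules at B3LYP-D3(BJ)/def2-SVP in the gas phase for the bromo member, -0.8 kcal/mol, is lower than that for the methyl member, 1.4 kcal/mol.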